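How high is the barrier of this step, and how long are the changing bonds at its transition state?

Let us begin with what the forecaster could see, and what not. It had the structures, the bonds that change, the level and the medium, and it had no calculated number. The reaction as drawn is `c1cc(/[N:4]=[CH:2]/c2c(ccs2)-c2c(F)cccc2)ccc1F.C1C[C@H]([N:9](C1)/[CH:7]=[CH:3]/C)[C:10](=O)[OH:1]>>c1(-c2ccccc2F)ccsc1[C@@H:2]([NH:4]c1ccc(F)cc1)[C@@H:3](/[CH:7]=[N+:9]1/[C@@H](CCC1)[C:10](=O)[O-:1])C`.

In kind, the step is an addition of a proline enamine to an imine.

Read the drawing slowly. C2 is the imine carbon of the substrate and carries the thienyl ring, while N4 carries the fluorinated aryl ring. C3 is the enamine carbon that bears the methyl group, and H1 sits on O1 of the carboxylic acid. Between the two sides C2-C3 forms, N4-H1 forms and H1-O1 breaks. In the product N9 has a formal positive charge and O1 a formal negative one.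

The forecaster reasoned that the imine alone was only weakly electrophilic. The forecaster argued that the internal acid would activate it strongly. The forecaster pictured the new carbon-carbon bond and the proton transfer sharing one cyclic arrangement. The forecaster expected the attraction between the partners to offset much of the intrinsic barrier. The forecaster assumed that the entropy lost on joining two molecules would then add to the free energy barrier.

For the geometry, C2-C3 should be substantially formed but long at the transition state. The forecaster reasoned that N4 was much more basic than O1. The forecaster argued that negative charge developing on N4 would demand a proton early. The forecaster concluded that H1 should sit closer to N4 than to O1, with N4-H1 somewhat longer than a finished bond.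

Now let us turn to the calculation.

Both energies and geometries rest on the neural network potential OrbMol v2.

Barriers count from the separate molecules, in gas-phase free energy (298 K, 1 atm, Grimme's treatment of low modes), unless noted.

The step as drawn has a reaction energy that comes to 5.0 kcal/mol between the isolated, relaxed molecules of both sides. For the saddle point the computation yields a barrier that comes to 22.9 kcal/mol. The blind forecast of 20.0 kcal/mol for the barrier lies 2.9 kcal/mol under the calculated value. The barrier belongs to one initial conformer.

Take the new carbon-carbon bond next. The optimised structures show C2-C3 measuring 1.57 Å at the product end and a C2-C3 distance of 2.33 Å at the saddle point. The forecast of 2.10 Å for C2-C3 is 0.23 Å shorter than the calculated value.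

GFN2-xTB yielded the Wiberg bond orders. The same bond appears as C2-C3 with a bond order of 0.24 in the transition structure. In the enamine part, the structure has C7-C3 with a bond order of 1.46 and N9-C7 with a bond order of 1.36. The imine and the acid group contribute N4-C2 with a bond order of 1.38 and O1-C10 with a bond order of 1.43.

Now the proton H1. Its bond to O1 shows H1-O1 measuring 0.98 Å at the reactant end and an H1-O1 distance of 1.59 Å at the saddle. In bond orders the computed saddle point has H1-O1 with a bond order of 0.12 and N4-H1 with a bond order of 0.77. On the nitrogen side, the calculation puts an N4-H1 distance of 1.02 Å at the path's end beside N4-H1 at 1.07 Å at the saddle. The guess of 1.20 Å for N4-H1 is 0.13 Å longer than the calculated value. The potential imitates ωB97M-V in def2-TZVPD. To match DFT on similar steps, the energy of the saddle point was lowered by three tenths of a kcal/mol.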